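`O=CO[CH2:6][CH:3]=O`

A ring of four atoms, C3, H3, H6 and C6, carries every bond change at the saddle point of the reaction `O=CO[CH2:6][CH:3]=O>>[H][H].O=CO[CH:6]=[C:3]=O`. In the reactant, C3 is the aldehyde carbon and bears H3. Its neighbour C6 bears H6 and one other hydrogen, and it is also bonded to the oxygen of the formate group. The two hydrogens that leave therefore start on adjacent carbons. H3-H6 forms, C3-H3 breaks and C6-H6 breaks, all in the same step, and C3-C6 rises to a double bond. The products are a molecule of dihydrogen and a ketene that still carries the formate group on C6.

The saddle point and the minima on both sides were optimised at B3LYP-D3(BJ)/def2-SVP, and every other level named here is a single point on those geometries. Two questions are open. How high is the barrier to this four-membered saddle point, and how far does that number differ from level to level? For all that comes next, barriers are counted from the minimum at the reactant end of the path; unless something else is named they are given in electronic energy, in the gas phase, at B3LYP-D3(BJ)/def2-SVP. The optimised structures give a barrier of 79.5 kcal/mol in electronic energy above the minimum at the reactant end of the path at B3LYP-D3(BJ)/def2-SVP in the gas phase. Beside it stands a 39.4 kcal/mol reaction energy in electronic energy between the minima at the two ends of the path at B3LYP-D3(BJ)/def2-SVP in the gas phase.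

What does a single point with the same basis set give? That level is B3LYP/def2-SVP, and the calculation there yields a barrier of 80.0 kcal/mol in electronic energy above the minimum at the reactant end of the path at B3LYP/def2-SVP//B3LYP-D3(BJ)/def2-SVP in the gas phase. The ends of the path are then separated by a 38.8 kcal/mol reaction energy in electronic energy between the minima at the two ends of the path at B3LYP/def2-SVP//B3LYP-D3(BJ)/def2-SVP in the gas phase. Set against B3LYP-D3(BJ)/def2-SVP, B3LYP/def2-SVP//B3LYP-D3(BJ)/def2-SVP moves the barrier, counted from the minimum at the reactant end of the path, by 0.5 kcal/mol, which counts as about the same, both in electronic energy in the gas phase.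

And with another basis set? Two single points remain, and they share one basis set. The first of them gives a barrier of 85.1 kcal/mol in electronic energy above the minimum at the reactant end of the path at M06-2X/def2-TZVP//B3LYP-D3(BJ)/def2-SVP in the gas phase. For the ends of the path it has a 41.8 kcal/mol reaction energy in electronic energy between the minima at the two ends of the path at M06-2X/def2-TZVP//B3LYP-D3(BJ)/def2-SVP in the gas phase. Set against B3LYP-D3(BJ)/def2-SVP, M06-2X/def2-TZVP//B3LYP-D3(BJ)/def2-SVP raises the barrier, counted from the minimum at the reactant end of the path, by 5.6 kcal/mol, both in electronic energy in the gas phase. The second of them gives a barrier of 83.8 kcal/mol in electronic energy above the minimum at the reactant end of the path at ωB97M-V/def2-TZVP//B3LYP-D3(BJ)/def2-SVP in the gas phase. For the ends of the path it has a 41.7 kcal/mol reaction energy in electronic energy between the minima at the two ends of the path at ωB97M-V/def2-TZVP//B3LYP-D3(BJ)/def2-SVP in the gas phase. Set against B3LYP-D3(BJ)/def2-SVP, ωB97M-V/def2-TZVP//B3LYP-D3(BJ)/def2-SVP raises the barrier, counted from the minimum at the reactant end of the path, by 4.3 kcal/mol, both in electronic energy in the gas phase.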